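The chloro member: `Cl[C:3](=[CH2:4])[CH:9]=[O:6].C1C[CH:1]=[CH:2]O1>>Cl[C:3]1=[CH:9][O:6][C@@H:1]2CCO[C@@H:2]2[CH2:4]1`. The fluoro member: `F[C:3](=[CH2:4])[CH:9]=[O:6].C1C[CH:1]=[CH:2]O1>>F[C:3]1=[CH:9][O:6][C@H:1]2CCO[C@H:2]2[CH2:4]1`. The two reactions drawn here belong to one class: read from left to right, each is a hetero-Diels-Alder reaction of a heterodiene with an alkene.

The chloro member and the fluoro member share one alkene, a dihydrofuran: a five-membered ring of one oxygen and four carbons, with its double bond between C1 and C2. C2 carries the ring oxygen, and C1 carries a ring methylene group. The heterodiene has one skeleton in both as well: a propenal in which the methylene end C4 is double-bonded to C3, C3 is singly bonded to the aldehyde carbon C9, and C9 is double-bonded to O6. In both reactions C4-C2 forms and O6-C1 forms. C4-C3 drops to a single bond, C9-O6 drops to a single bond, C2-C1 drops to a single bond, and C3-C9 rises to a double bond. The one group changed from member to member is the halogen on C3: chlorine in the chloro member, fluorine in the fluoro member. C3 is an inner carbon of the heterodiene; it is an end of neither new bond, and it stands next to C4, an end of C4-C2. Each product is bicyclic: a six-membered ring of C3, C9, O6, C1, C2 and C4 is fused at C2-C1 to the five-membered ring of the alkene, and the halogen stays on C3, a carbon of the ring double bond to C9.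

The energies at both levels rest on the geometries optimised at B3LYP-D3(BJ)/def2-SVP; every barrier below is an electronic energy in the gas phase; a gap is called only where it is larger than 1.0 kcal/mol; the two barriers have one kind of zero: the separated molecules. At B3LYP-D3(BJ)/def2-SVP the barrier is 17.0 kcal/mol for the chloro member and 19.1 kcal/mol for the fluoro member; the chloro member's is the lower by 2.1 kcal/mol. The barriers at B3LYP-D3(BJ)/def2-TZVP are 20.3 kcal/mol for the chloro member and 22.7 kcal/mol for the fluoro member, a gap of 2.4 kcal/mol with the chloro member as the lower. Between B3LYP-D3(BJ)/def2-SVP and B3LYP-D3(BJ)/def2-TZVP the two barriers move by +3.3 kcal/mol (the chloro member) and +3.6 kcal/mol (the fluoro member); taken as the fluoro member's barrier less the chloro member's, the gap is +2.1 kcal/mol at B3LYP-D3(BJ)/def2-SVP and +2.4 kcal/mol at B3LYP-D3(BJ)/def2-TZVP, a move of 0.3 kcal/mol. Across 110 counted pairs of 138 reactions in this class, a gap moves by 0.3 kcal/mol in the median where a barrier moves by 3.7 kcal/mol (sizes alone), and by 0.6 kcal/mol or less in eight pairs of ten; counted over the 65 pairs whose gap is called at B3LYP-D3(BJ)/def2-SVP: the same order at B3LYP-D3(BJ)/def2-TZVP in 63, the other order in none, too close to call in 2; this pair is one of those counted. If a further pair of this class is in question, the gap at B3LYP-D3(BJ)/def2-TZVP is estimated as the gap at B3LYP-D3(BJ)/def2-SVP, plus or minus 0.6 kcal/mol in eight cases of ten; against a gap's 0.3 kcal/mol, a barrier's own median move is 3.7 kcal/mol: twice as much or more; how true either level is lies outside these numbers. This pair's own move of the gap, 0.3 kcal/mol, lies within the 0.6 kcal/mol of eight in ten; and the order stands: the lower barrier is the chloro member's at B3LYP-D3(BJ)/def2-SVP and at B3LYP-D3(BJ)/def2-TZVP.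

How often such an estimate holds was counted on some computed cases of the class; for further cases it may hold less often.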